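`c1ccc([C:7]#[N+:4][CH2-:5])cc1.CS[C:3]#[CH:6]>>CS[C:3]1=[CH:6][C:7](c2ccccc2)=[N:4][CH2:5]1`

`O=[N+]([O-])c1ccc([C:7]#[N+:4][CH2-:5])cc1.CS[C:3]#[CH:6]>>CS[C:3]1=[CH:6][C:7](c2ccc([N+](=O)[O-])cc2)=[N:4][CH2:5]1`

One class holds both reactions shown: taken from left to right as drawn, either one is a 1,3-dipolar cycloaddition of a nitrile ylide to an alkyne.

Both reactions share the same alkyne, `[CH:6]#[C:3]SC`, with the methylthio group on C3 and a hydrogen on C6. On the left-hand side of the phenyl member stands the ylide `[CH2-:5][N+:4]#[C:7]c1ccccc1` beside this alkyne, and on the left-hand side of the 4-nitrophenyl member the ylide `[CH2-:5][N+:4]#[C:7]c1ccc([N+](=O)[O-])cc1`. In each ylide, C7 is triply bonded to N4, which bears a positive formal charge, and N4 is singly bonded to C5, a methylene end with a negative formal charge. The right-hand sides are the single molecules `CS[C:3]1=[CH:6][C:7](c2ccccc2)=[N:4][CH2:5]1` and `CS[C:3]1=[CH:6][C:7](c2ccc([N+](=O)[O-])cc2)=[N:4][CH2:5]1`, each with a five-membered ring of C3, C6, C7, N4 and C5. Two bonds are new in both reactions: C7-C6 forms and C5-C3 forms. No bond is gone as drawn. C6-C3 is triple on the left-hand side and double on the right-hand side, and the carbon-nitrogen triple bond of the ylide stands as a double bond in the ring. The formal charges on N4 and C5 are absent on the right-hand side. The changed group sits on C7, an atom whose bonds change: a phenyl ring in the phenyl member, a 4-nitrophenyl ring in the 4-nitrophenyl member. On each side the ring is attached directly to C7; its nitro group stands further off, on the ring carbon opposite the point of attachment.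

Reactants and products keep the structures optimised at B3LYP-D3(BJ)/def2-SVP, at whichever level their energy is computed; for both members the reaction energy is taken between the separate, relaxed molecules of the two sides, right-hand side less left-hand side; reaction energies are ranked with their signs, the more negative being the lower, and not ranked at 1.0 kcal/mol or less apart; only the level changes; the reaction energies stay electronic and in the gas phase.

The reaction energies at M06-2X/def2-TZVP are -95.3 kcal/mol (the phenyl member) and -96.2 kcal/mol (the 4-nitrophenyl member): a difference of 0.9 kcal/mol, too close to call.

At ωB97M-V/def2-TZVP the reaction energy of the phenyl member is -99.6 kcal/mol and that of the 4-nitrophenyl member -101.1 kcal/mol; the 4-nitrophenyl member's reaction energy is the lower of the two, by 1.5 kcal/mol.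

The difference, the 4-nitrophenyl member's reaction energy less the phenyl member's, is itself a reaction energy: that of a formal exchange, the 4-nitrophenyl member's reaction run forwards and the phenyl member's run backwards.

Between M06-2X/def2-TZVP and ωB97M-V/def2-TZVP the shifts in reaction energy are -4.3 kcal/mol for the phenyl member, -4.9 kcal/mol for the 4-nitrophenyl member; with its sign, the difference is -0.9 kcal/mol before and -1.5 kcal/mol after the change, 0.6 kcal/mol apart.

From 305 reactions of this class 330 pairs were formed and counted: signs aside, the median is 4.7 kcal/mol for a reaction energy's shift and 0.2 kcal/mol for a difference's change, and 0.5 kcal/mol bounds the change in eight pairs out of ten; of 187 pairs with a lower member at M06-2X/def2-TZVP, that member is still the lower at ωB97M-V/def2-TZVP in 174, the other one in none, and the call is too close in 13; this pair was itself counted for the class.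

On a further pair from this class, take the difference at ωB97M-V/def2-TZVP to be its value at M06-2X/def2-TZVP: within 0.5 kcal/mol of that value eight times out of ten; the ranking is kept in 174 of 187 ranked pairs; single reaction energies are shifted at least twice as much, 4.7 kcal/mol against 0.2 kcal/mol in the median; the 0.5 kcal/mol reflects how the differences scatter, not how accurate either level is.

Held against that rule, this pair's difference changes by 0.6 kcal/mol, outside the rule's 0.5 kcal/mol; at M06-2X/def2-TZVP no lower member can be named, while at ωB97M-V/def2-TZVP the 4-nitrophenyl member lies lower.

How often such an estimate holds was counted on some computed cases of the class; for further cases it may hold less often.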